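In `COC(=O)[c:8]1o[cH:2][cH:1][cH:5]1` the ester group sits on C8, a ring carbon next to the ring oxygen. C2, on the other side of that oxygen, carries only hydrogen. In `c1coc(C[CH:9]=[O:4])c1` C9 is the aldehyde carbon, doubly bonded to O4 and joined to a methylene group that leads to a second furan ring.

The step as drawn is `COC(=O)[c:8]1o[cH:2][cH:1][cH:5]1.c1coc(C[CH:9]=[O:4])c1>>COC(=O)[C@:8]12O[C@H:2]([CH:1]=[CH:5]1)[O:4][C@@H:9]2Cc1ccco1`.

As drawn, from left to right, this step is a hetero-Diels-Alder reaction of a diene with a heterodienophile.

Two bonds form, C8-C9 and C2-O4. C5-C1 rises to a double bond, and C8-C5, C1-C2 and C9-O4 each drop to a single bond. The transition state is endo, and its reacting atoms form a ring of six atoms.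

What should the climb cost? The forecaster reasoned that the furan ring would have to surrender its stabilisation to reach the transition state. It judged the aldehyde a poor dienophile, with a strong carbonyl pi bond and a mediocre orbital match to the ring. It thought that nothing would activate the aldehyde, since its chain carried only a spectator furan. Those costs should push the barrier up.

And the balance of the whole step? The forecaster reasoned that two sigma bonds replacing two pi bonds would ordinarily release plenty of energy. It expected the lost furan stabilisation and the cost of the oxygen-bridged skeleton to offset that gain in large part. The step should still release energy on balance.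

How high is the saddle point? Energies are given in electronic energy at ωB97M-V/def2-TZVP//B3LYP-D3(BJ)/def2-SVP in the gas phase and a barrier is counted from the separated molecules, unless something else is named. The calculation finds a barrier of 22.4 kcal/mol in electronic energy above the separated molecules at ωB97M-V/def2-TZVP//B3LYP-D3(BJ)/def2-SVP in the gas phase. On the height of that climb, the blind forecast of 30.0 kcal/mol for the barrier in electronic energy above the separated molecules at ωB97M-V/def2-TZVP//B3LYP-D3(BJ)/def2-SVP in the gas phase turned out 7.6 kcal/mol too high.

Counting the same saddle point from a second starting point yields a barrier of 30.8 kcal/mol in electronic energy above the complex of the two partners at ωB97M-V/def2-TZVP//B3LYP-D3(BJ)/def2-SVP in the gas phase.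

How far apart do the two starting points lie? Counted from the complex of the two partners the barrier in electronic energy at B3LYP-D3(BJ)/def2-SVP in the gas phase is 10.6 kcal/mol higher than counted from the separated molecules. The depth of the complex is no sharp number here: in a double-zeta basis close partners borrow each other's basis functions, and that lowers both the complex and the transition state by a few kcal/mol against the separated molecules.

What happens when the method changes and the structures stay? On the geometries optimised at B3LYP-D3(BJ)/def2-SVP, the saddle point's and those of the minima on both sides, the barrier in electronic energy above the separated molecules in the gas phase comes to 21.9 kcal/mol at B3LYP-D3(BJ)/def2-SVP, 31.9 kcal/mol at B3LYP/6-31G(d), 21.8 kcal/mol at PBE0-D3(BJ)/def2-TZVP, 22.3 kcal/mol at ωB97X-D/def2-SVP and 22.4 kcal/mol at ωB97M-V/def2-TZVP. Taking the methods one at a time, in electronic energy in the gas phase, the change from B3LYP-D3(BJ)/def2-SVP to B3LYP/6-31G(d)//B3LYP-D3(BJ)/def2-SVP raises the barrier, counted from the separated molecules, by 10.0 kcal/mol. Next, in electronic energy in the gas phase, the change from B3LYP-D3(BJ)/def2-SVP to PBE0-D3(BJ)/def2-TZVP//B3LYP-D3(BJ)/def2-SVP moves the barrier, counted from the separated molecules, by 0.1 kcal/mol: the two values count as about the same. And for the remaining method, in electronic energy in the gas phase, the change from B3LYP-D3(BJ)/def2-SVP to ωB97X-D/def2-SVP//B3LYP-D3(BJ)/def2-SVP moves the barrier, counted from the separated molecules, by 0.4 kcal/mol: the two values count as about the same.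

Where does the step lead? The path ends on a reaction energy of 10.1 kcal/mol in electronic energy between the minima at the two ends of the path at ωB97M-V/def2-TZVP//B3LYP-D3(BJ)/def2-SVP in the gas phase. Beside it stands a reaction energy of 17.4 kcal/mol in electronic energy between the minima at the two ends of the path at B3LYP-D3(BJ)/def2-SVP in the gas phase. The separate molecules give a reaction energy of 1.7 kcal/mol in electronic energy between the separate, relaxed molecules of the two sides at ωB97M-V/def2-TZVP//B3LYP-D3(BJ)/def2-SVP in the gas phase. The blind forecast of -4.0 kcal/mol for the reaction energy in electronic energy between the separate, relaxed molecules of the two sides at ωB97M-V/def2-TZVP//B3LYP-D3(BJ)/def2-SVP in the gas phase turned out 5.7 kcal/mol too low.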